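How does a nitroso group take up both parts of a carboxylic acid in one four-membered saddle point, and what does that cost? Let us put the two reactants on the board: `C[N:2]=[O:9]` and `C[C:1](=O)[OH:8]`. The product we want is `C[N:2]([O:9][C:1](C)=O)[OH:8]`.

We read the bookkeeping off the drawings. In the acid, C1 carries a methyl group, a carbonyl oxygen and the hydroxyl oxygen O8. In the nitroso compound, N2 carries a methyl group and is doubly bonded to O9. In the product, O8 sits on N2 and bears a hydrogen, as it does in the acid, and the acetyl carbon C1 sits on O9. So N2-O8 forms, O9-C1 forms, and C1-O8 breaks. N2-O9 drops to a single bond. The four reacting atoms, N2, O9, C1 and O8, close a ring of four at the saddle point.

What do the three changing distances look like in that ring? The calculation gives lengths of 1.80 Å for N2-O8 and 1.84 Å for O9-C1 and 1.85 Å for C1-O8 at the transition state. For C1, which is bonded to one of these oxygens in the reactant and to the other in the product, O9-C1 at the transition state, 1.84 Å, and C1-O8, 1.85 Å, are about the same.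

Lengths alone do not tell us how far each bond has come, and for that we need bond orders; by bond order is meant the Wiberg bond order in the IAO basis, by charge the IAO charge, at B3LYP-D3(BJ)/def2-SVP on the data set's geometries. Which of the two new bonds is the stronger one at the saddle point? We find that the bond order of N2-O8 at the transition state, 0.56, is larger than that of O9-C1, 0.40. For the breaking bond the calculation gives a C1-O8 bond order of 0.43 at the transition state, and the nitroso bond shows an N2-O9 bond order of 1.30.

How far is each as a share of its own change? On the two new bonds: N2-O8 has made 55% of its change in bond order, and O9-C1 has made 37% of its change in bond order. For the breaking bond, C1-O8 has made 61% of its change in bond order. Comparing the two bonds at C1, at the transition state, O9-C1 is less advanced than C1-O8. Comparing the two new bonds, at the transition state, N2-O8 is further along than O9-C1.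

Does the saddle point look like the reactants or like the product? Here on average the three forming and breaking bonds stand at 51% of their change in bond order at the transition state, and the transition state is central.

We turn to the energies, and a word on conventions: the level is B3LYP-D3/TZVP in the gas phase and the energies are given in electronic energy, unless something else is named; a barrier is counted from the separate reactants, each as the data set optimised it on its own. The energies are the RGD1 data set's own, at B3LYP-D3/TZVP; the set assigned the saddle point to this reaction with a trained classifier and reports no path followed from it at a DFT level; bond orders and charges are ours, at B3LYP-D3(BJ)/def2-SVP on the data set's geometries.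

How high is the climb into this four-membered ring? The calculation gives a barrier of 53.8 kcal/mol in electronic energy at B3LYP-D3/TZVP in the gas phase (above the separate reactants, each as the data set optimised it on its own). How do the two sides compare? It gives a reaction energy of 6.7 kcal/mol in electronic energy at B3LYP-D3/TZVP in the gas phase (between the molecules of the two sides, each as the data set optimised it on its own). And for the way back, the calculation gives a reverse barrier of 47.1 kcal/mol in electronic energy at B3LYP-D3/TZVP in the gas phase (above the product as the data set optimised it on its own). A second calculation, at the more reliable ωB97M-V/def2-TZVP//B3LYP-D3(BJ)/def2-SVP and with each molecule at its lowest located minimum, gives this step a forward barrier of 62.8 kcal/mol.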